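How high is the barrier for the step `C[C@@H:1]([OH:3])[CH2:5]NC=O>>C[CH:1]=[CH:5]N[CH+][O-].[OH2:3]`, and what does its transition state look like?

Let us take that patiently, beginning with what the forecaster could see: the drawn structures and the list of bonds that change. It could see no number of the calculation. Read the structures with it. On the left, C1 bears a methyl group, a hydrogen and the hydroxyl oxygen O3. C1 is joined to C5, and C5 bears H5, a second hydrogen and a nitrogen. That nitrogen carries a formyl group. On the right, the two carbons are joined by a double bond, and water stands apart, made of O3, its own hydrogen and H5. The formyl end of the product is drawn with a formal plus on carbon and a formal minus on oxygen. So O3-H5 forms, C5-H5 breaks, C1-O3 breaks, and C1-C5 rises to a double bond, all in the same step. The reacting atoms C1, O3, H5 and C5 form a ring of four atoms at the transition state.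

Now follow the forecaster's reasoning. The forecaster pictured O3 leaving C1 and taking H5 from C5 in one motion. It reasoned that such a ring would be costly because the bonds would have to stretch far. The forecaster expected positive charge to develop at C1 as the carbon-oxygen bond lengthened. The forecaster argued that the nitrogen would receive that charge through the forming double bond. It expected the formyl group to pull at the nitrogen lone pair and weaken this help. The methyl group on C1 should add a little further stabilisation. The forecaster concluded that the barrier would stay under that of an unassisted alcohol dehydration. The forecaster thought that the help from nitrogen would put carbon-oxygen cleavage in the lead. It expected C1-O3 to be already long at the saddle point and C5-H5 to be only modestly stretched. The forecaster concluded that the transition state would be central.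

Now we can turn to the calculation, one item at a time. The level is ωB97M-V/def2-TZVP//B3LYP-D3(BJ)/def2-SVP in the gas phase and the energies are given in electronic energy, unless something else is named; a barrier is counted from the minimum at the reactant end of the path. The overall balance of the step is a 12.3 kcal/mol reaction energy in electronic energy between the minima at the two ends of the path at ωB97M-V/def2-TZVP//B3LYP-D3(BJ)/def2-SVP in the gas phase. Your first question was the climb, and it comes out as a barrier of 65.3 kcal/mol in electronic energy above the minimum at the reactant end of the path at ωB97M-V/def2-TZVP//B3LYP-D3(BJ)/def2-SVP in the gas phase. The blind forecast of 57.0 kcal/mol for the barrier in electronic energy above the minimum at the reactant end of the path at ωB97M-V/def2-TZVP//B3LYP-D3(BJ)/def2-SVP in the gas phase was 8.3 kcal/mol too low.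

Next come the bonds at the saddle point, beginning with the bond that gives up the hydrogen. C5-H5 goes from a C5-H5 distance of 1.10 Å at the reactant end of the path to a C5-H5 distance of 1.68 Å at the transition state. The forecast of 1.35 Å for C5-H5 was 0.33 Å too short. The bond to the departing oxygen is the next one to inspect. C1-O3 goes from a C1-O3 distance of 1.40 Å at the reactant end of the path to a C1-O3 distance of 1.56 Å at the transition state. The forecast of 2.05 Å for C1-O3 was 0.49 Å too long. The new bond to the transferring hydrogen stands at an O3-H5 distance of 1.12 Å, and its final value is an O3-H5 distance of 0.97 Å at the product end of the path.

Distances are one way to describe the structure, and electron bookkeeping is another. The bond orders are of Wiberg's kind, in the IAO basis and the charges are IAO charges, at B3LYP-D3(BJ)/def2-SVP. On the transferring hydrogen we go from a charge of 0.14 e on H5 at the reactant end of the path to a charge of 0.29 e on H5 at the transition state. On the carbon it leaves we go from a charge of -0.16 e on C5 at the reactant end of the path to a charge of -0.40 e on C5 at the transition state. The saddle point carries an O3-H5 bond order of 0.54 and a C5-H5 bond order of 0.31. Beside them stand a C1-O3 bond order of 0.78 and a C1-C5 bond order of 1.09.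

That leaves your second question, the look of the transition state. The path runs in one stage. Along the path C5-H5 and O3-H5 change together. Along the path C5-H5 changes before C1-O3. C5-H5 stands at 67% of its change in bond order at the transition state, and O3-H5 stands at 61% of its change in bond order. C1-O3 stands at 22% of its change in bond order. The blind forecast that carbon-oxygen cleavage would lead does not hold. On average the three forming and breaking bonds stand at 50% of their change in bond order. The blind forecast that the transition state would be central holds: the saddle point is central.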